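What could the forecaster see, and what could it not? It had the structures and the list of changing bonds, and it had no number of the calculation. The reaction as drawn is `c1c(c(C)cc2n(c(c(n(c12)CCC1CCCCC1)=O)=O)[CH2:1][C@@H:4]([O:6][C:2](=[O:3])C)[C@H](O)[C@@H](CO)O)C>>[C:2](=[O:6])(C)[OH:3].[C@@H](O)([C@H](O)CO)/[CH:4]=[CH:1]/n1c2cc(C)c(C)cc2n(CCC2CCCCC2)c(=O)c1=O`. This is a loss of acetic acid from an acetate. In the reactant, C1 carries H1 and is bonded to a ring nitrogen. C4 is bonded to C1 and carries O6 of the acetate group, whose C2 joins O3 by a double bond and O6 by a single bond. In the products, O3-H1 forms, O6-C4 breaks and C1-H1 breaks, C4-C1 rises to a double bond, C2-O6 rises to a double bond, and C2-O3 falls to a single bond.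

What might a reader of these structures conclude? The forecaster pictured O3 taking H1 from C1 in a cyclic arrangement. It expected partial positive charge on C4 and partial negative charge on the acetate. Separating those charges should be costly in the gas phase. A secondary centre at C4 should help, but the neighbouring hydroxyl-bearing carbon should offer less stabilisation. The forecaster thought that the ring nitrogen on C1 would make H1 somewhat more acidic. It reasoned that these effects would roughly cancel and leave a slight net lowering of the barrier. The forecaster expected the proton to sit close to the centre between C1 and O3. It reasoned that the acidified H1 and the charge on the acetate oxygens would put the transfer slightly past that centre. The forecaster expected C1-H1 to be stretched beyond O3-H1 at the transition state.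

What stands behind the numbers that test all this? OrbMol v2 (a neural network potential) provided both geometries and energies. The potential approximates ωB97M-V with def2-TZVPD. The electronic energies were corrected by a small network trained on like steps at the potential's target DFT level. Gas-phase electronic energy is meant, measured from the starting minimum. What is the barrier, then? This step has a 44.6 kcal/mol barrier. The blind guess of 45.0 kcal/mol for the barrier lies 0.4 kcal/mol over the calculated value. And what is the balance between the two sides? The calculation places a reaction energy that comes to 9.5 kcal/mol from one end of the path to the other, with the products together as one complex. A single starting conformer underlies the barrier.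

Next one has to ask what the saddle point looks like. Take the bond to the leaving acetate: the reactant has O6-C4 of length 1.44 Å at the reactant end of the path, and the saddle point has O6-C4 measuring 2.14 Å at the saddle point. How is a bond's progress to be judged beyond its length? The Wiberg bond orders were taken from GFN2-xTB. The saddle point shows a bond order of 0.23 for O6-C4 in the transition state beside a bond order of 1.35 for C4-C1. Around C2, the optimised structure shows a bond order of 1.41 for C2-O3 and a bond order of 1.48 for C2-O6. For the two bonds to H1, the computed values are a bond order of 0.47 for C1-H1 and a bond order of 0.33 for O3-H1.

Where exactly is H1? On the carbon side, the reactant has C1-H1 measuring 1.08 Å at the path's start, and the saddle point has C1-H1 of length 1.30 Å at the saddle point. The forecast of 1.33 Å for C1-H1 is 0.03 Å longer than the calculated value. On the oxygen side, the acid in the products has O3-H1 measuring 0.98 Å at the product end of the path, and the saddle point has O3-H1 of length 1.35 Å at the saddle. The guess of 1.27 Å for O3-H1 is 0.08 Å shorter than the calculated value. The guess that the transfer would be slightly past the centre, with C1-H1 stretched beyond O3-H1, did not hold. Zero-point energy is not part of the electronic energies, while a hydrogen moves in this step. The drawing leaves out a hydrogen bond from a hydroxyl hydrogen to O6, present at the transition state and at the end.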